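The question is how high the barrier of this step stands and which number is meant when that barrier is quoted. In `C[N:1]=[N+:3]=[N-:2].Fc1ccccc1C[C:6]#[CH:8]>>C[n:1]1[n:3][n:2][cH:8][c:6]1Cc1ccccc1F`, a methyl group sits on N1 of the azide, while N2 at the far end of the azide carries no substituent and N3 stands between them. On the alkyne, C8 carries one hydrogen and C6 carries a methylene group, which links it to a benzene ring with fluorine ortho to that methylene. N1-C6 and N2-C8 are the two new bonds, and a five-membered ring closes through N1, N3, N2, C8 and C6. As drawn, from left to right, this step is a 1,3-dipolar cycloaddition of an azide to an alkyne.

The forecaster reasoned that neither partner carried a strongly polarizing group. The forecaster thought that the fluorine on the distant ring would change nothing at the reacting centres. The barrier should then depend on the cost of bending the linear azide and the linear alkyne toward the ring geometry. The forecaster expected further cost from contact between the methyl on N1 and the methylene on C6. The forecaster judged that counting from a bound complex would make the barrier appear larger. The forecaster reasoned that two pi bonds would give way to two sigma bonds in a stabilised ring and that the step would therefore be strongly exothermic.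

The barrier comes first. Unless something else is named, an energy here is an electronic energy at ωB97M-V/def2-TZVP on geometries from B3LYP-D3(BJ)/def2-SVP in the gas phase and a barrier is counted from the complex of the two partners. On that footing the calculation arrives at a 24.1 kcal/mol barrier in electronic energy above the complex of the two partners at ωB97M-V/def2-TZVP//B3LYP-D3(BJ)/def2-SVP in the gas phase. The blind forecast of 28.0 kcal/mol for the barrier in electronic energy above the complex of the two partners at ωB97M-V/def2-TZVP//B3LYP-D3(BJ)/def2-SVP in the gas phase lies 3.9 kcal/mol over the calculated value.

With zero-point energy the saddle point stands at a 24.1 kcal/mol barrier in electronic energy with zero-point energy above the complex of the two partners at ωB97M-V/def2-TZVP//B3LYP-D3(BJ)/def2-SVP in the gas phase. Enthalpy gives a 23.1 kcal/mol barrier in enthalpy above the complex of the two partners at ωB97M-V/def2-TZVP//B3LYP-D3(BJ)/def2-SVP in the gas phase. Free energy brings a 26.3 kcal/mol barrier in free energy (harmonic, 1 atm) above the complex of the two partners at ωB97M-V/def2-TZVP//B3LYP-D3(BJ)/def2-SVP in the gas phase. Treating the low modes after Grimme yields a 25.5 kcal/mol barrier in free energy (low modes after Grimme, 1 atm) above the complex of the two partners at ωB97M-V/def2-TZVP//B3LYP-D3(BJ)/def2-SVP in the gas phase. The standard state of a free energy for dissolved species is the reference concentration at which every species is taken to stand. With that reference the harmonic treatment comes to a 26.3 kcal/mol barrier in free energy (harmonic, 1 M) above the complex of the two partners at ωB97M-V/def2-TZVP//B3LYP-D3(BJ)/def2-SVP in the gas phase. The low-mode treatment comes to a 25.5 kcal/mol barrier in free energy (low modes after Grimme, 1 M) above the complex of the two partners at ωB97M-V/def2-TZVP//B3LYP-D3(BJ)/def2-SVP in the gas phase.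

Next comes the level of theory. Keeping the structures of the saddle point and of the minima on both sides as B3LYP-D3(BJ)/def2-SVP gave them, the barrier in electronic energy above the complex of the two partners in the gas phase is 19.5 kcal/mol at B3LYP-D3(BJ)/def2-SVP, 18.8 kcal/mol at B3LYP/6-31G(d), 18.4 kcal/mol at B3LYP-D3(BJ)/6-31G(d), 18.8 kcal/mol at PBE0-D3(BJ)/def2-SVP and 24.1 kcal/mol at ωB97M-V/def2-TZVP. Each level can also be set against the one that supplied the geometries. In electronic energy in the gas phase, the change from B3LYP-D3(BJ)/def2-SVP to B3LYP/6-31G(d)//B3LYP-D3(BJ)/def2-SVP moves the barrier, counted from the complex of the two partners, by 0.7 kcal/mol: the two values count as about the same. In electronic energy in the gas phase, the change from B3LYP-D3(BJ)/def2-SVP to B3LYP-D3(BJ)/6-31G(d)//B3LYP-D3(BJ)/def2-SVP lowers the barrier, counted from the complex of the two partners, by 1.1 kcal/mol. In electronic energy in the gas phase, the change from B3LYP-D3(BJ)/def2-SVP to PBE0-D3(BJ)/def2-SVP//B3LYP-D3(BJ)/def2-SVP moves the barrier, counted from the complex of the two partners, by 0.7 kcal/mol: the two values count as about the same.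

The step leads to the ring `Cn1nncc1Cc1ccccc1F`. The geometry's own level reports a reaction energy of -69.6 kcal/mol in electronic energy between the minima at the two ends of the path at B3LYP-D3(BJ)/def2-SVP in the gas phase. The calculation reaches a reaction energy of -70.4 kcal/mol in electronic energy between the minima at the two ends of the path at ωB97M-V/def2-TZVP//B3LYP-D3(BJ)/def2-SVP in the gas phase. The blind forecast of -60.0 kcal/mol for the reaction energy in electronic energy between the minima at the two ends of the path at ωB97M-V/def2-TZVP//B3LYP-D3(BJ)/def2-SVP in the gas phase lies 10.4 kcal/mol over the calculated value.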